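`C=[C:9](C)/[C:7](C)=[C:2](/C)[O:4]O`

The two reactants differ in one group, the substituent on C2: a methyl group in `C=[C:9](C)/[C:7](C)=[C:2](/C)[O:4]O` and a hydrogen atom in `C=[C:9](C)/[C:7](C)=[CH:2]\[O:4]O`. C2 is itself a reacting atom. In the reactant it carries O4 of the hydroperoxy group, and that bond, C2-O4, breaks. The remaining changes can be read off the drawn reaction of the methyl member, `C=[C:9](C)/[C:7](C)=[C:2](/C)[O:4]O>>C[C:2]#[C:7]C.C=[C:9](C)[O:4]O`. C9-O4 forms and C7-C9 breaks, and the carbon pair C2 and C7 appears in the product as an alkyne, beside an isopropenyl hydroperoxide that is the same molecule in both members. At the transition state the four reacting atoms, C2, O4, C9 and C7, make up a ring of four atoms. How high is a barrier of this kind, and what does the group on C2 do to it? Does the charge on C2 respond to the group, and do its ring neighbours respond as well?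

On conventions, the level is B3LYP-D3/TZVP in the gas phase and the energies are given in electronic energy, unless something else is named; a barrier is counted from the reactant as the data set optimised it on its own. The energies are the RGD1 data set's own, at B3LYP-D3/TZVP; the set assigned each saddle point to its reaction with a trained classifier and reports no path followed from any of them at a DFT level; bond orders and charges are ours, at B3LYP-D3(BJ)/def2-SVP on the data set's geometries. For the pair the calculation finds that from the hydrogen member to the methyl member the barrier in electronic energy at B3LYP-D3/TZVP in the gas phase (above the reactant as the data set optimised it on its own) goes down by 7.4 kcal/mol, from 91.6 kcal/mol to 84.2 kcal/mol.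

The two saddle points can now be set side by side; for this, bond orders are Wiberg bond orders in the IAO basis and charges are IAO charges, at B3LYP-D3(BJ)/def2-SVP on the data set's geometries. The bond to ask about at the substituted carbon is C2-O4, taken against its partner at the same oxygen. In the methyl member, C2-O4 and C9-O4 are about equally far along at the transition state of the methyl member, and at the transition state of the methyl member, C7-C9 is less advanced than C2-O4. In the hydrogen member, C9-O4 and C2-O4 are about equally far along at the transition state of the hydrogen member, and C2-O4 is further along than C7-C9 at the transition state of the hydrogen member. Across the pair, the two members are about the same in the share of its change in bond order that C9-O4 has made, the share of its change in bond order that C7-C9 has made, the share of its change in bond order that C2-O4 has made and the charge on C9, all at the transition state. As to position, the transition state is central in both members.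

What differs is found in the charges on the other ring atoms. At the substituted carbon, the charge on C2 at the transition state of the methyl member, 0.10 e, is more positive than that at the transition state of the hydrogen member, -0.10 e. At the oxygen that changes its carbon partner, the charge on O4 at the transition state of the hydrogen member, -0.21 e, is more positive than that at the transition state of the methyl member, -0.24 e. At the other alkyne carbon, the charge on C7 at the transition state of the hydrogen member, 0.01 e, is more positive than that at the transition state of the methyl member, -0.02 e.

There remains the energy of the product side, where the alkyne carries the varied group: the reaction energy in electronic energy at B3LYP-D3/TZVP in the gas phase (between the molecules of the two sides, each as the data set optimised it on its own) for the methyl member, 28.4 kcal/mol, is lower than that for the hydrogen member, 30.8 kcal/mol.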